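Question: for the addition shown as `C[C:2](C)=[CH2:6].[OH:7][N:1]=[CH2:5]>>C[C:2](C)([CH2:5][N:1]=[O:7])[CH3:6]`, how high is the barrier, what are the lengths of C2-C5 and O7-H7 at the saddle point, and where on the path does that saddle point lie?

The forecaster could see the two drawn reactants, the drawn product, the list of bonds that change, and the level and medium asked for. It could see no energy, no distance and no bond order. To name the molecules: partner A is `[CH2:5]=[N:1][OH:7]`, which bears N1, H7, C5 and O7, and partner B is `[CH2:6]=[C:2](C)C`, which bears C2 and C6. The drawings alone tell what has to happen. H7 leaves O7, so O7-H7 breaks, and C6-H7 forms at the methylene end of the alkene. C2-C5 forms between the carbon that carries two methyl groups and the methylene carbon next to nitrogen. C2-C6 drops to a single bond, C5-N1 drops to a single bond, and N1-O7 rises to a double bond. The six atoms C2, C6, H7, O7, N1 and C5 make up a ring, and the product carries a nitroso group on a methylene carbon attached to a quaternary carbon.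

From these drawings the forecaster reasoned toward its four answers. It thought that C5 would have to approach a carbon flanked by two methyl groups. The forecaster judged the nitroso form to be, in general, the less stable tautomer of a hydroxyimine. It expected the step to be weakly favourable at best, and it expected a high barrier for that reason. The forecaster argued that moving a hydrogen from oxygen to carbon in a six-membered array should be costly. In the forecaster's view the two methyl groups would give no electronic help. It expected the saddle point to be shifted toward the product. The new carbon-carbon contact should then be advanced yet still long, and the forecaster pictured the oxygen-hydrogen bond as appreciably stretched.

Now the calculation, taken item by item, beginning with the geometry of the six-membered ring. For the new carbon-carbon bond the calculation gives C2-C5 measuring 2.28 Å at the transition state, against C2-C5 measuring 1.55 Å at the product end of the path. On this distance: the blind forecast of 2.10 Å for C2-C5 at the transition state is 0.18 Å shorter than the calculated value. For the bond from which the hydrogen departs, the calculation starts with O7-H7 measuring 0.98 Å at the reactant end of the path and gives O7-H7 measuring 1.30 Å at the transition state. On this distance: the forecast of 1.25 Å for O7-H7 is 0.05 Å shorter than the calculated value and counts as a hit. The receiving side of the hydrogen transfer shows C6-H7 measuring 1.29 Å. The saddle point has a single imaginary frequency of 1074i cm-1, and within that mode O7-H7 makes up 53% of the stretching of the three forming and breaking bonds in the imaginary mode, while C2-C5 makes up 2% of the stretching of the three forming and breaking bonds in the imaginary mode.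

The energy question comes next, and it needs a convention: barriers are counted from the complex of the two partners; unless something else is named they are given in electronic energy, in the gas phase, at ωB97M-V/def2-TZVP//B3LYP-D3(BJ)/def2-SVP. The calculation gives a -11.7 kcal/mol reaction energy in electronic energy between the minima at the two ends of the path at ωB97M-V/def2-TZVP//B3LYP-D3(BJ)/def2-SVP in the gas phase. At this level and on this measure, the calculation makes the step more favourable than was forecast. For the climb itself it gives a barrier in electronic energy above the complex of the two partners at ωB97M-V/def2-TZVP//B3LYP-D3(BJ)/def2-SVP in the gas phase that comes to 36.3 kcal/mol. On the barrier: the blind forecast of 38.0 kcal/mol for the barrier in electronic energy above the complex of the two partners at ωB97M-V/def2-TZVP//B3LYP-D3(BJ)/def2-SVP in the gas phase lies 1.7 kcal/mol over the calculated value and counts as a hit.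

The remaining question is where on the path the saddle point stands, and it is answered through bond orders. As to their meaning, the bond orders are of Wiberg's kind, in the IAO basis and the charges are IAO charges, at B3LYP-D3(BJ)/def2-SVP. According to the calculation, O7-H7 has covered 54% of the way to its product bond order at the transition state, and C6-H7 has covered 52% of the way to its product bond order. For the carbon-carbon bond, C2-C5 has covered 33% of the way to its product bond order. Over the set, the three forming and breaking bonds have made 46% of their change in bond order on average. On the position of the transition state: the blind forecast that the transition state would be late does not hold: the saddle point is central.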